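`C[CH:4]=[O:5].C=[CH:2][C:8](N)=O`

Which bonds have to be made and broken among C2, C4, O5 and C8? Here is the reaction as drawn: `C[CH:4]=[O:5].C=[CH:2][C:8](N)=O>>C=[CH:2][C@H:4](C)[O:5][C:8](N)=O`. A carbon-carbon bond forms, a carbon-oxygen bond forms, a carbon-carbon bond breaks and a carbon-oxygen double bond becomes a single bond: this pattern the step shares with the other members of its class, steps that start from two molecules, all from a public data set, all recomputed alike. For the class it counts which bonds change and which of them share an atom, nothing else in the molecules; no member has more than 10 non-hydrogen atoms.

What are you starting from? The molecule `C[CH:4]=[O:5]` is acetaldehyde: C4 is its carbonyl carbon, double-bonded to O5 and carrying a methyl group and a hydrogen. The other molecule, `C=[CH:2][C:8](N)=O`, is acrylamide. Its C8 is an amide carbonyl carbon, bearing a carbonyl oxygen and an amino group, and its C2 is a vinyl carbon, bearing a hydrogen and a double bond to a methylene end.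

What happens at these four atoms? C4-C2 forms, joining the vinyl carbon to the aldehyde carbon. O5-C8 forms, joining the aldehyde oxygen to the amide carbon. C8-C2 breaks, and C4-O5 drops to a single bond. At the saddle point the reacting atoms form a ring of four atoms.

And what is new in the product, `C=[CH:2][C@H:4](C)[O:5][C:8](N)=O`? It is a carbamate: C4 is now a stereocentre bearing O5, C2, the methyl group and a hydrogen, and C8 bears O5 in place of C2.

Gas phase, electronic energies, barriers from the separated molecules; the geometries come from B3LYP-D3(BJ)/def2-SVP. At M06-2X/def2-TZVP this step's barrier is 74.5 kcal/mol, at ωB97M-V/def2-TZVP 74.4 kcal/mol: a move by -0.1 kcal/mol. Eight of ten of the 73 steps of its class computed alike show a move between -0.5 kcal/mol and +1.5 kcal/mol, with a median of +0.9 kcal/mol: this step lies inside that span. The class moves by +0.9 kcal/mol in the median, by less than its allowance; on a single step the median may help or not; the barrier at ωB97M-V/def2-TZVP of a next step computed alike is estimated by its barrier at M06-2X/def2-TZVP with the class's median added, give or take 1.4 kcal/mol: of the steps counted, eight of ten or more bear that out. Taken as it is, this step's barrier at M06-2X/def2-TZVP misses the one at ωB97M-V/def2-TZVP by 0.1 kcal/mol; adding the median gives 75.4 kcal/mol and leaves 1.0 kcal/mol: within the allowance; on this step the median added makes the miss larger, not smaller. The 73 steps counted include this step.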